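In `Fc1ccc([N:3]=[N+:8]=[N-:9])cc1.N#CC[CH:6]=[CH2:1]>>N#CC[C@H:6]1[N:9]=[N:8][N:3](c2ccc(F)cc2)[CH2:1]1` two bonds have to be made and none is drawn as broken: N3-C1 ties the ring-bearing nitrogen of the azide to the methylene end of the alkene, and N9-C6 ties the terminal nitrogen of the azide to the inner carbon of the alkene. N3-N8 drops to a single bond, and C1-C6 drops to a single bond. The azide partner is a benzene ring with two substituents: N3 hangs on one ring carbon, and a fluorine stands on the ring carbon straight across from it. Its chain runs N3, N8, N9, with a formal plus charge on N8 and a formal minus charge on N9. The other partner is a small nitrile with a terminal alkene. C1 is the bare methylene end, with two hydrogens on it and no substituent. C6 carries one hydrogen and a methylene group, and that methylene group holds the cyano group. What comes out is a new ring of five atoms, made of N3, N8, N9, C6 and C1, with the formal charges gone. N3 now bears C1 beside its aryl ring, N9 bears C6, and C6 is a stereocentre, drawn as one hand. Of this reaction's class 33 reactions are computed by us and summarised on a card (the numbers of one class's reactions, counted together); each is, as drawn, a 1,3-dipolar cycloaddition of an azide to an alkene; all of them pair an azide with a monosubstituted alkene; for each the path counted is the one that bonds the substituted carbon of the alkene to the terminal nitrogen of the azide. Measured from the separated molecules, every barrier here is an electronic energy at ωB97M-V/def2-TZVP//B3LYP-D3(BJ)/def2-SVP in the gas phase. 18.4 kcal/mol is the card's median barrier, and 16.0 kcal/mol to 23.8 kcal/mol holds eight of ten of its barriers. With each member left out in turn, the median of the others misses its barrier by 2.7 kcal/mol on the mean and comes within two kcal/mol for 45% of them. The card's estimate for this reaction, made without it, comes to 18.5 kcal/mol. For this reaction the calculation gives a barrier of 17.8 kcal/mol. The range of eight in ten of the card's barriers has this one inside it. At 0.7 kcal/mol too high, the estimate's miss is smaller than the card's mean error of 2.7 kcal/mol. At the saddle point, the card has N3-C1 between 2.03 Å and 2.17 Å in eight of ten reactions and estimates 2.11 Å; calculated: 2.13 Å; the card has N9-C6 between 2.13 Å and 2.25 Å in eight of ten reactions and estimates 2.20 Å; calculated: 2.13 Å. In the calculation the two forming bonds are equally long to within 0.03 Å; the estimate makes N9-C6 the longer.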